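In the hydrazone `C/[CH:3]=[N:8]/N`, the carbon of the carbon-nitrogen double bond, C3, carries a methyl group and a hydrogen, and the nitrogen at the other end of that double bond, N8, carries an amino group. The second molecule, `O=[CH:9][NH:6]O`, is a formamide with a hydroxyl group on its nitrogen: the carbon C9 carries a hydrogen and a carbonyl oxygen, and the nitrogen N6 carries a hydrogen and the hydroxyl group. The step as drawn is `C/[CH:3]=[N:8]/N.O=[CH:9][NH:6]O>>C[CH:3]([N:8](N)[CH:9]=O)[NH:6]O`. A class means here the same pattern of bonds that form, break or change their order, between the same elements; its members are steps of two public data sets, computed anew.

Four atoms take part in the bond changes: C3 and N8 from the hydrazone, C9 and N6 from the formamide. The amide bond of the formamide, N6-C9, breaks. C3-N6 forms, and N8-C9 forms in the same step. Two bonds form and one breaks, and the C3-N8 double bond drops to a single bond. At the saddle point the reacting atoms form a ring of four atoms, with C3, N8, C9 and N6 as its corners. The drawing places the hydroxyl oxygen, the carbonyl oxygen and the amino nitrogen outside these changes, and every hydrogen stays on the atom that carried it in the reactants. In the product, `C[CH:3]([N:8](N)[CH:9]=O)[NH:6]O`, the new bonds make C3 a saturated carbon bearing two nitrogens, N6 and N8, beside its methyl group and hydrogen. N8 now bears the carbonyl carbon C9, which makes it the amide nitrogen, along with its amino group and C3.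

On geometries from B3LYP-D3(BJ)/def2-SVP throughout: electronic energies in the gas phase, with barriers from the separated molecules. Between M06-2X/def2-TZVP and ωB97M-V/def2-TZVP this step's barrier moves by -0.9 kcal/mol: from 44.1 kcal/mol to 43.2 kcal/mol. Over 106 steps of the class, computed alike, that change has a median of -0.8 kcal/mol; its middle eight tenths run from -1.7 kcal/mol to 0.0 kcal/mol: this step lies inside that span. What to allow for on a next step of this class computed alike: 0.9 kcal/mol around the barrier at M06-2X/def2-TZVP with the class's median added, as in eight of ten or more of these steps. For this step too the sum came within the allowance: 43.3 kcal/mol, 0.1 kcal/mol from its barrier at ωB97M-V/def2-TZVP; without the median added the miss is 0.9 kcal/mol; this step is itself among the 106 steps counted.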